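Here is the step on the board today: `CC(C)O[C:4]1=[CH:2][C:7](=[O:8])[C:6](=[O:5])[O:1]1>>CC(C)O[C:4]([CH:2]=[C:7]=[O:8])=[O:1].[C-:6]#[O+:5]`. On seeing these structures, the forecaster thought that C6 would depart with O5 and that the other four ring atoms would unfold into an open chain. The step drawn here, read from left to right, is a loss of carbon monoxide from a furan-2,3-dione to an alpha-oxoketene.

Read the ring with me. O1, C4, C2, C7 and C6 make five members, with the isopropoxy group on C4, O5 on C6 and O8 on C7. Going across the arrow, O1-C6 breaks, C6-C7 breaks, O1-C4 rises to a double bond, C7-C2 rises to a double bond and C2-C4 drops to a single bond.

What did the forecaster make of the two breaking bonds? The forecaster argued that C6-C7 would be the weak link, a bond between two carbonyl carbons. It reasoned that the isopropoxy group would ease that cleavage further by stabilizing the emerging ketene. The forecaster judged O1-C6 to be a lactone acyl-oxygen bond, bound more tightly and likely to lag. It expected C6-C7 to be quite long at the transition state and O1-C6 to be shorter but clearly stretched.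

And how high should the barrier be? The forecaster reasoned that the weak dicarbonyl bond, the triple bond of the diatomic product and the isopropoxy group would all help. It thought that two bonds would have to be largely broken before the new ester and ketene pi bonds were gained, and that this would keep the barrier up. The forecaster concluded that the transition state would lie midway between reactant and products, with the bonds partly broken and the product pi system partly formed.

Now you open the calculation. The saddle point has a single imaginary frequency of 291i cm-1. Watch that mode: of the stretching of the two breaking bonds in the imaginary mode, C6-C7 makes up 73%.

How long is the bond to the ring oxygen? The path opens with O1-C6 measuring 1.42 Å at the reactant end of the path and arrives at O1-C6 measuring 2.07 Å at the transition state. The forecast of 1.85 Å for O1-C6 was 0.22 Å too short.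

And the bond between the two carbonyl carbons? The optimised structures give C6-C7 measuring 1.56 Å at the reactant end of the path and then C6-C7 measuring 1.98 Å at the transition state. The forecast of 2.05 Å for C6-C7 was 0.07 Å too long, which counts as a hit.

How far has each of these bonds come? By bond order is meant the Wiberg bond order in the IAO basis, by charge the IAO charge, at B3LYP-D3(BJ)/def2-SVP. The saddle point carries an O1-C6 bond order of 0.24 at the transition state and a C6-C7 bond order of 0.43. O1-C6 stands at 75% of its change in bond order, and C6-C7 stands at 51% of its change in bond order. The forecaster's guess that O1-C6 would lag behind C6-C7 does not hold. On average the two breaking bonds stand at 63% of their change in bond order. The blind forecast that the transition state would be central does not hold: the transition state is late.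

What about the sequence of events? The path runs in one stage, and along the path O1-C6 changes before C6-C7. For the step you get a synchronicity of 0.81 at the transition state.

Look next at the bonds that gain order. The saddle point has an O1-C4 bond order of 1.51 at the transition state, a C7-C2 bond order of 1.45 and a C6-O5 bond order of 2.39. Around them you find a C2-C4 bond order of 1.16 and a C7-O8 bond order of 1.89.

What of the charges? For the ring oxygen, the path has -0.34 e on O1 at the reactant end of the path and then -0.46 e on O1 at the transition state. For the departing carbon, you read 0.47 e on C6 at the reactant end of the path and then 0.31 e on C6 at the transition state. For the ketene carbon, there is 0.29 e on C7 at the reactant end of the path and then 0.40 e on C7 at the transition state.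

Now to the energies. Unless something else is named, an energy here is an electronic energy at ωB97M-V/def2-TZVP on geometries from B3LYP-D3(BJ)/def2-SVP in the gas phase, and a barrier is counted from the reactant at its lowest located minimum. For the step as a whole, the calculation gives a reaction energy in electronic energy between the separate, relaxed molecules of the two sides at ωB97M-V/def2-TZVP//B3LYP-D3(BJ)/def2-SVP in the gas phase that comes to 2.4 kcal/mol.

So how high is the climb? With the saddle point and the minima on both sides kept as optimised at B3LYP-D3(BJ)/def2-SVP, the barrier in electronic energy above the reactant at its lowest located minimum in the gas phase comes to 18.2 kcal/mol at B3LYP-D3(BJ)/def2-SVP, 23.8 kcal/mol at PBE0-D3(BJ)/def2-SVP, 18.6 kcal/mol at ωB97X-D/6-311+G(d,p), 19.3 kcal/mol at ωB97X-D/def2-TZVP and 17.6 kcal/mol at ωB97M-V/def2-TZVP. The blind forecast of 28.0 kcal/mol for the barrier in electronic energy above the reactant at its lowest located minimum at ωB97M-V/def2-TZVP//B3LYP-D3(BJ)/def2-SVP in the gas phase was 10.4 kcal/mol too high.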